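How high is the barrier of this step, and which of its numbers do I quote?

Let us start with the drawing: `C[C:2]#[N+:8][O-:9].C[N:6]=[C:7]=O>>C[c:2]1[n:8][o:9][c:7](=O)[n:6]1C`. In the first molecule a methyl group sits on C2, and C2 is joined to N8, which carries O9. In the second molecule a methyl group sits on N6, and N6 is joined to C7, which carries a carbonyl oxygen.

As drawn, from left to right, this step is a 1,3-dipolar cycloaddition of a nitrile oxide to an isocyanate.

Two new bonds, C2-N6 and O9-C7, close a ring of five atoms, and the carbonyl on C7 stays outside that ring. Both methyl groups stay where they were.

What might the barrier look like from the structures alone? The forecaster pictured both new bonds forming in a single step. One would expect the linear nitrile oxide to bend at C2 as they form, and that bending should cost energy. The forecaster reasoned that the isocyanate must bend at C7 as well. The methyl group on C2 should slightly raise the barrier through a small donation of electrons. The forecaster judged that the stabilised carbon-nitrogen pi bond would make the isocyanate a somewhat reluctant partner; it thought the polarised carbonyl at C7 would help O9 attack. The forecaster reasoned that two pi bonds would become two sigma bonds, so the step should release energy; it thought the weak nitrogen-oxygen bond in the ring would temper that.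

Now we need a convention for the numbers. Unless something else is named, an energy here is an electronic energy at ωB97M-V/def2-TZVP on geometries from B3LYP-D3(BJ)/def2-SVP in the gas phase, and a barrier is counted from the separated molecules.

The calculation arrives at a 21.3 kcal/mol barrier in electronic energy above the separated molecules at ωB97M-V/def2-TZVP//B3LYP-D3(BJ)/def2-SVP in the gas phase. The blind forecast of 16.0 kcal/mol for the barrier in electronic energy above the separated molecules at ωB97M-V/def2-TZVP//B3LYP-D3(BJ)/def2-SVP in the gas phase was 5.3 kcal/mol too low.

That is one barrier among several for the same saddle point. The next kind of energy includes zero-point energy, and there the step has a 21.8 kcal/mol barrier in electronic energy with zero-point energy above the separated molecules at ωB97M-V/def2-TZVP//B3LYP-D3(BJ)/def2-SVP in the gas phase. Enthalpy comes next, with a 21.2 kcal/mol barrier in enthalpy above the separated molecules at ωB97M-V/def2-TZVP//B3LYP-D3(BJ)/def2-SVP in the gas phase.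

The free energy of activation is the gap in free energy between the saddle point and the separated molecules, at a stated temperature and standard state. Here the step shows a 32.5 kcal/mol barrier in free energy (harmonic, 1 atm) above the separated molecules at ωB97M-V/def2-TZVP//B3LYP-D3(BJ)/def2-SVP in the gas phase. Going from electronic energy to free energy (harmonic, 1 atm) at B3LYP-D3(BJ)/def2-SVP in the gas phase raises the barrier, counted from the separated molecules, by 11.2 kcal/mol.

The treatment of low modes is the next choice, and it leads to a 32.9 kcal/mol barrier in free energy (low modes after Grimme, 1 atm) above the separated molecules at ωB97M-V/def2-TZVP//B3LYP-D3(BJ)/def2-SVP in the gas phase. The standard state is the last choice, and its change brings a 30.6 kcal/mol barrier in free energy (harmonic, 1 M) above the separated molecules at ωB97M-V/def2-TZVP//B3LYP-D3(BJ)/def2-SVP in the gas phase. With both choices made, the step has a 31.0 kcal/mol barrier in free energy (low modes after Grimme, 1 M) above the separated molecules at ωB97M-V/def2-TZVP//B3LYP-D3(BJ)/def2-SVP in the gas phase.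

And where does the step lead? The two sides show a reaction energy of -60.0 kcal/mol in electronic energy between the separate, relaxed molecules of the two sides at ωB97M-V/def2-TZVP//B3LYP-D3(BJ)/def2-SVP in the gas phase. The blind forecast of -36.0 kcal/mol for the reaction energy in electronic energy between the separate, relaxed molecules of the two sides at ωB97M-V/def2-TZVP//B3LYP-D3(BJ)/def2-SVP in the gas phase was 24.0 kcal/mol too high. The path itself shows a reaction energy of -54.0 kcal/mol in electronic energy between the minima at the two ends of the path at ωB97M-V/def2-TZVP//B3LYP-D3(BJ)/def2-SVP in the gas phase. The geometry method gives a reaction energy of -45.7 kcal/mol in electronic energy between the minima at the two ends of the path at B3LYP-D3(BJ)/def2-SVP in the gas phase.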